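Bonds to make in `[CH:4]#[N+:7][CH2-:9].COC(=O)C[C:8](C)=[CH2:5]>>COC(=O)C[C@@:8]1(C)[CH:4]=[N:7][CH2:9][CH2:5]1`: C4-C8 and C9-C5. Nothing on the drawing breaks outright, but C8-C5 drops to a single bond. As drawn, from left to right, this step is a 1,3-dipolar cycloaddition of a nitrile ylide to an alkene.

Reading the structures: the ylide is a chain of three heavy atoms, C4, N7 and C9, with a formal plus on N7 and a formal minus on C9. C4 carries one hydrogen and is triply bonded to N7. In the alkene, C5 is the terminal methylene, and C8 carries a methyl group and a methylene arm leading to the methyl ester. So C4 ends up on the substituted alkene carbon and C9 on the terminal one. The product ring has five atoms: C8, C4, N7, C9, C5. C4 and N7 are doubly bonded there, and the formal charges are gone.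

Open questions: how high is the saddle point above the separated molecules, what is the reaction energy, and how far do these two numbers differ from level to level?

The saddle point and the minima on both sides were optimised at B3LYP-D3(BJ)/def2-SVP; every other level below is a single point on those geometries. Here the level is B3LYP-D3(BJ)/def2-SVP in the gas phase, energies are told in electronic energy and a barrier is measured from the separated molecules, save where something else is named. The calculation arrives at a 5.2 kcal/mol barrier in electronic energy above the separated molecules at B3LYP-D3(BJ)/def2-SVP in the gas phase. For the whole step it has a reaction energy that comes to -69.8 kcal/mol in electronic energy between the separate, relaxed molecules of the two sides at B3LYP-D3(BJ)/def2-SVP in the gas phase.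

Now the same functional, same basis set, dispersion correction left out. What does the barrier come to then? This level gives a 13.1 kcal/mol barrier in electronic energy above the separated molecules at B3LYP/def2-SVP//B3LYP-D3(BJ)/def2-SVP in the gas phase. Its counterpart for the whole step is a reaction energy that comes to -61.9 kcal/mol in electronic energy between the separate, relaxed molecules of the two sides at B3LYP/def2-SVP//B3LYP-D3(BJ)/def2-SVP in the gas phase. Set against B3LYP-D3(BJ)/def2-SVP, B3LYP/def2-SVP//B3LYP-D3(BJ)/def2-SVP raises the barrier, counted from the separated molecules, by 7.9 kcal/mol; both barriers are in electronic energy in the gas phase.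

Next, correction back on and a change of basis set alone. Here the step has a 7.7 kcal/mol barrier in electronic energy above the separated molecules at B3LYP-D3(BJ)/def2-TZVP//B3LYP-D3(BJ)/def2-SVP in the gas phase. Alongside it stands a reaction energy that comes to -64.5 kcal/mol in electronic energy between the separate, relaxed molecules of the two sides at B3LYP-D3(BJ)/def2-TZVP//B3LYP-D3(BJ)/def2-SVP in the gas phase. Set against B3LYP-D3(BJ)/def2-SVP, B3LYP-D3(BJ)/def2-TZVP//B3LYP-D3(BJ)/def2-SVP raises the barrier, counted from the separated molecules, by 2.5 kcal/mol; both barriers are in electronic energy in the gas phase.

Then the original basis set again, with a change of functional. That combination yields a 4.4 kcal/mol barrier in electronic energy above the separated molecules at PBE0-D3(BJ)/def2-SVP//B3LYP-D3(BJ)/def2-SVP in the gas phase. With it comes a reaction energy that comes to -79.6 kcal/mol in electronic energy between the separate, relaxed molecules of the two sides at PBE0-D3(BJ)/def2-SVP//B3LYP-D3(BJ)/def2-SVP in the gas phase. Set against B3LYP-D3(BJ)/def2-SVP, PBE0-D3(BJ)/def2-SVP//B3LYP-D3(BJ)/def2-SVP moves the barrier, counted from the separated molecules, by 0.8 kcal/mol: the two values count as about the same; both barriers are in electronic energy in the gas phase.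

Two levels remain, each changing functional and basis set at once. The first of them has a 5.3 kcal/mol barrier in electronic energy above the separated molecules at M06-2X/6-31G(d)//B3LYP-D3(BJ)/def2-SVP in the gas phase. For the two sides it has a reaction energy that comes to -80.1 kcal/mol in electronic energy between the separate, relaxed molecules of the two sides at M06-2X/6-31G(d)//B3LYP-D3(BJ)/def2-SVP in the gas phase. Set against B3LYP-D3(BJ)/def2-SVP, M06-2X/6-31G(d)//B3LYP-D3(BJ)/def2-SVP moves the barrier, counted from the separated molecules, by 0.1 kcal/mol: the two values count as about the same; both barriers are in electronic energy in the gas phase.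

The second one comes out with an 8.3 kcal/mol barrier in electronic energy above the separated molecules at ωB97M-V/def2-TZVP//B3LYP-D3(BJ)/def2-SVP in the gas phase. Its figure for the whole step is a reaction energy that comes to -75.6 kcal/mol in electronic energy between the separate, relaxed molecules of the two sides at ωB97M-V/def2-TZVP//B3LYP-D3(BJ)/def2-SVP in the gas phase. Set against B3LYP-D3(BJ)/def2-SVP, ωB97M-V/def2-TZVP//B3LYP-D3(BJ)/def2-SVP raises the barrier, counted from the separated molecules, by 3.1 kcal/mol; both barriers are in electronic energy in the gas phase.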